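Start with what the forecaster had in front of it. It had the structures, the bonds that change, the level, the medium and the questions to answer, and it had no number of the calculation. You are in the same seat, so take the drawing first.

Here is the step as drawn: `CC(C)[C@@H]1[C@@H]([N+](=O)[O-])[C@H:1]2[CH:6]=[CH:4][C@@H:3]1[C:2](=O)[O:7]2>>O=[C:2]=[O:7].CC(C)[C@@H]1[C@@H]([N+](=O)[O-])[CH:1]=[CH:6][CH:4]=[CH:3]1`. As drawn, from left to right, this step is a retro-Diels-Alder loss of carbon dioxide from the bicyclic adduct of a 2-pyrone and an alkene.

What can you read off? C1 and C3 are the bridgeheads of the bicycle. One bridge is C6 and C4, joined by a double bond. Another is O7 and C2, and C2 also carries the carbonyl oxygen. The remaining bridge holds the carbon with the nitro group, next to C1, and the carbon with the isopropyl group, next to C3. Two bonds break, C3-C2 and C1-O7, and O7 and C2 leave as carbon dioxide, `O=[C:2]=[O:7]`. What stays behind is the ring `CC(C)[C@H]1[CH:3]=[CH:4][CH:6]=[CH:1][C@@H]1[N+](=O)[O-]`. In the drawing, C4-C6 drops to a single bond, while C3-C4 and C6-C1 each rise to a double bond, and O7-C2 gains double-bond character.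

What would someone conclude from this alone? The forecaster reasoned that the two breaking bonds were not equivalent. It expected C1-O7 to stretch less in absolute terms than C3-C2 at the transition state. It argued that the carbon-carbon bond would need the greater elongation to lose its bonding. The carbon-oxygen bond should be well on its way all the same. Both distances should lie between bonded and free, and the forecaster concluded that the transition state would be central.

How high should the barrier be? The forecaster thought that the cost would lie in breaking a strong carbon-oxygen single bond. It reasoned that the stability of carbon dioxide and of the conjugated diene would lower the barrier. It expected the isopropyl and nitro groups to shave a little off as well.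

Now you turn to the calculation: what follows is electronic energy at B3LYP-D3(BJ)/def2-TZVP on geometries from B3LYP-D3(BJ)/def2-SVP in the gas phase wherever nothing else is named, with each barrier counted from the minimum at the reactant end of the path. The step as a whole comes with a reaction energy in electronic energy between the minima at the two ends of the path at B3LYP-D3(BJ)/def2-TZVP//B3LYP-D3(BJ)/def2-SVP in the gas phase that comes to -12.4 kcal/mol. And the climb on the way there? The calculation arrives at a barrier in electronic energy above the minimum at the reactant end of the path at B3LYP-D3(BJ)/def2-TZVP//B3LYP-D3(BJ)/def2-SVP in the gas phase that comes to 29.2 kcal/mol. The blind forecast of 31.0 kcal/mol for the barrier in electronic energy above the minimum at the reactant end of the path at B3LYP-D3(BJ)/def2-TZVP//B3LYP-D3(BJ)/def2-SVP in the gas phase was 1.8 kcal/mol too high, which counts as a hit. Is there an intermediate to worry about? The path runs in one stage.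

Next come the bonds, with one convention to fix: by bond order is meant the Wiberg bond order in the IAO basis, by charge the IAO charge, at B3LYP-D3(BJ)/def2-SVP. How far does the carbon-carbon bond stretch? The optimised structures have C3-C2 at 1.52 Å at the reactant end of the path and C3-C2 at 1.77 Å at the transition state. The forecast of 2.30 Å for C3-C2 was 0.53 Å too long. And the carbon-oxygen bond? Here you find C1-O7 at 1.45 Å at the reactant end of the path and C1-O7 at 2.17 Å at the transition state. The forecast of 2.05 Å for C1-O7 was 0.12 Å too short, which counts as a hit. But the guess that C1-O7 would stretch less than C3-C2 does not hold: C1-O7 stretches more.

What of the bonds that stay in place? The ring shows a bond order of 1.26 for C3-C4 and a bond order of 1.45 for C6-C1. The old double bond and the carbon dioxide in the making come in with a bond order of 1.44 for C4-C6 and a bond order of 1.49 for O7-C2. Look at the charges at the oxygen end, where the calculation has -0.34 e on O7 at the reactant end of the path and -0.44 e on O7 at the transition state. On the carbon that the oxygen parts from, the pair is 0.08 e on C1 at the reactant end of the path and 0.04 e on C1 at the transition state.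

Now compare the two breaking bonds directly. The bond order of C1-O7 at the transition state, 0.28, is smaller than that of C3-C2, 0.61. Set against the whole path, C3-C2 has made 36% of its change in bond order at the transition state, and C1-O7 has made 70% of its change in bond order. Along the path C3-C2 lags behind C1-O7. Where does that leave the saddle point? Over the pair, the two breaking bonds have made 53% of their change in bond order on average at the transition state. The blind forecast that the transition state would be central holds: the saddle point is central. On the same geometries the more reliable ωB97M-V/def2-TZVP gives this step a barrier of 39.3 kcal/mol and a reaction energy of -3.7 kcal/mol.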